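Two bonds have to break in this step and none has to form, and you find them by reading the reaction as drawn: `C[C:1]1=[C:10](c2ccccn2)[O:9][C:7](=[O:2])[C:8]1=[O:3]>>C[C:1]([C:10](c1ccccn1)=[O:9])=[C:8]=[O:3].[C-:7]#[O+:2]`. The two are O9-C7 and C7-C8. Both of them end at C7, so C7 leaves the ring and takes its oxygen O2 along. What does the reactant look like? Take `C[C:1]1=[C:10](c2ccccn2)[O:9][C:7](=[O:2])[C:8]1=[O:3]` and walk round the ring: C1 carries the methyl group, C10 carries the pyridyl group, O9 is the ring oxygen, C7 is the carbonyl carbon of the lactone, and C8 is the ketone carbon, joined back to C1. That makes a ring of five atoms, with C1-C10 as its one carbon-carbon double bond.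

Now cut the two bonds. What is left of C7? It has lost both of its ring neighbours and keeps O2 alone, and C7-O2 rises to a triple bond. That fragment is carbon monoxide, `[C-:7]#[O+:2]`, drawn with a minus on C7 and a plus on O2. And what becomes of the other ring atoms? O9 has lost C7, and O9-C10 rises to a double bond, which gives a ketone on the carbon that bears the pyridyl group. C1-C10 drops to a single bond. C8 has lost C7 as well, and C8-C1 rises to a double bond. C8-O3 is drawn as a double bond on both sides of the arrow, so C8 ends as the middle carbon of a ketene, `C[C:1](=[C:8]=[O:3])[C:10](=[O:9])c1ccccn1`. The methyl group on C1 and the pyridyl group on C10 stay where they are, and the ring of five atoms is gone.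

How high is the barrier to this fragmentation? Each number in a solvent rests on single points at the gas-phase geometries, in electronic energy at B3LYP-D3(BJ)/def2-SVP, and is set against the gas phase; the barrier is counted from the minimum at the reactant end of the path; up to 0.5 kcal/mol counts as about the same. The calculation finds a barrier of 35.5 kcal/mol in the gas phase. In the conductor-like model acetonitrile raises the barrier by 3.3 kcal/mol and toluene raises it by 1.8 kcal/mol. In SMD acetonitrile raises the barrier by 4.5 kcal/mol and toluene raises it by 2.8 kcal/mol. For acetonitrile SMD leaves the barrier 1.2 kcal/mol above the conductor-like model's, the larger of the two gaps between the models. Charges are IAO charges. The labelled atoms are the ring atoms C1, C10, O9, C7 and C8 with the carbonyl oxygens O2 on C7 and O3 on C8; at them O9-C7 and C7-C8 break, and the bond orders of O9-C10, C7-O2, C8-C1, C1-C10 and C8-O3 change. The labelled atoms bear about as much charge, whatever its sign, at the transition state as at the reactant end of the path. Take 100 steps computed alike whose labelled atoms bear about as much charge, signs aside, at the transition state: acetonitrile in the conductor-like model lowers the barrier in 51 of them, leaves it about the same in 33 and raises it in 16; this step is among the 16 with the higher barrier; in SMD acetonitrile raises this step's barrier.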